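The groups beside the axis come first, and I start with `c1cc[cH:3][c:4]2c1cc(C(NC(C)(C)C)=O)[n:1][c:2]2-[c:7]1[c:5](Cl)ccc[cH:8]1`, molecule A, an isoquinoline whose ring carbon C2 is bonded to ring nitrogen N1 and carries a chlorophenyl group through C2-C7. Next to the axis of molecule A, C4 belongs to a fused ring, N1 is bare, C5 bears a chlorine and C8 bears a hydrogen. Behind both geometries and energies stands OrbMol v2, which is a neural network potential. On the far side of N1, the isoquinoline of molecule A also carries an amide, and a tertiary butyl group sits on the amide nitrogen.

Next is `[cH:12]1[c:11]([c:10](Cl)c(Cl)c(c1)OCC(=O)O)-[c:13]1[n:14]sc2ccc[cH:15][c:16]21`, molecule B, where a benzisothiazole is joined through C13 to a benzene ring at C11. Of the four atoms beside the axis of molecule B, C10 bears a chlorine, C12 bears a hydrogen, C16 belongs to a fused ring and N14 is bare. The sulfur is bonded to N14, one atom out from the axis, and the benzene ring also holds a second chlorine and an oxyacetic acid arm.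

Then comes `C(#Cc1c(c(ccc1F)NS(=O)(c1cnccc1)=O)F)c1cnc2[c:22]([c:20]([n:23][nH]2)-[c:19]2[c:17](ccc[cH:18]2)[Cl:21])c1`, molecule C, a chlorophenyl group on the pyrazole ring of a pyrazolopyridine. Next to the axis of molecule C, C18 bears a hydrogen, C17 bears a chlorine, N23 is bare and C22 belongs to a fused ring. The step, each time, is the passage of two linked aromatic rings through a common plane. Out on the pyridine ring of molecule C, an alkyne leads to a difluorophenyl ring, and that ring carries a sulfonamide ending in another pyridine. These molecules differ in more than the groups beside the axis.

Now I walk each one through the plane of its rings, starting with the isoquinoline. In the flat form of molecule A C4 lines up with C8, and N1 with C5. The twist of one ring against the other of molecule A reads 11° at the top of the barrier, against about 75° in the starting form and about 70° in the final form. On the edge where C4 of molecule A faces C8, the closest contact at the top of the barrier is H3···H8 at 1.64 Å.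

Over to the benzisothiazole. In the flat form of molecule B C16 lines up with C12, and N14 with C10. The twist of one ring against the other of molecule B is about 65° in the starting form, 0° at the top of the barrier and about 70° in the final form. At the top of the barrier, where C16 of molecule B meets C12, H15···H12 is down to 1.68 Å.

Last comes the pyrazolopyridine. Going through the plane brings C17 of molecule C past N23 and C18 past C22. The twist about C19-C20 of molecule C reads 1° at the top of the barrier, against about 45° in the starting form and about 45° in the final form. At the top of the barrier, where C17 of molecule C meets N23, Cl21···N23 is down to 2.90 Å. The potential was trained to match ωB97M-V in def2-TZVPD.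

How do the barriers rank? Energies are gas-phase electronic energy, measured from the starting form. The calculation gives a 17.6 kcal/mol barrier for molecule A. Each barrier comes from one starting conformer only. The end minus the start of molecule A is 0.0 kcal/mol, too little to call one the lower. The benzisothiazole case has a saddle point 11.3 kcal/mol above the start for molecule B. The end of molecule B lies 1.2 kcal/mol above the start. The pyrazolopyridine case has a barrier of 3.9 kcal/mol for molecule C. The end minus the start of molecule C comes to 0.8 kcal/mol, and the two count as level. A single transition state was computed per molecule, and more may exist. Now I line up the numbers in my notes. From the lowest barrier to the highest the order is molecule C, molecule B, molecule A.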